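Groups first. In `C[C:1](=[CH2:8])[C:4](C)=[O:7]` C1 carries a methyl group and is double-bonded to the methylene end C8; its third neighbour is the ketone carbon C4, which holds the second methyl group and the oxygen O7. So the four atoms C8, C1, C4 and O7 run as a chain with a double bond at each end and a single bond in the middle. In `C1C[CH:2]=[CH:5]O1` the double bond is part of a five-membered ring: C5 is bonded to the ring oxygen, C2 to a ring methylene, and each of the two carries one hydrogen.

The product as drawn is `C[C:1]1=[C:4](C)[O:7][C@H:5]2OCC[C@H:2]2[CH2:8]1`. Reading across, C8 ends up on C2 and O7 on C5, so the two ends of the chain are tied to the two carbons of the ring double bond. C8-C2 forms and O7-C5 forms: two new bonds, and no bond breaks outright. Inside the chain, the double bond now lies between C1 and C4, with one methyl group on each of these carbons. C8 has become a ring methylene between C1 and C2, and C5 holds two oxygens, O7 and the oxygen of the five-membered ring. The product has a new six-membered ring of C1, C4, O7, C5, C2 and C8, fused to the five-membered ring along C2-C5.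

At the transition state the reacting atoms form a ring of six atoms, and its shape is endo. How high is the barrier to get there?

Energies are electronic, at B3LYP-D3(BJ)/def2-SVP; the barrier is counted from the complex of the two partners; each number in a solvent rests on single points at the gas-phase geometries and is set against the gas phase; 0.5 kcal/mol or less counts as about the same. The calculation finds a barrier of 19.6 kcal/mol in the gas phase for this endo transition state. Both methyl groups stay bonded as drawn, on C1 and on C4. With the conductor-like model, acetonitrile lowers the barrier by 1.2 kcal/mol; toluene lowers it by 0.6 kcal/mol. The ring oxygen stays bonded to C5 as drawn, and the two ring methylenes stay in place between it and C2. With SMD, acetonitrile lowers the barrier by 1.1 kcal/mol; toluene lowers it by 0.5 kcal/mol: the second counts as about the same as in the gas phase. For each solvent the two continuum models, the conductor-like one and SMD, give barriers within 0.5 kcal/mol of each other. Charges are IAO charges. The labelled atoms are C1, C4, C8 and O7 of the ketone partner and C2 and C5 of the ring double bond: C8-C2 forms, O7-C5 forms, C1-C4 rises to a double bond, C8-C1 drops to a single bond, C4-O7 drops to a single bond, and C2-C5 drops to a single bond. At the transition state the labelled atoms bear about as much charge, signs aside, as at the reactant end of the path. Take 100 steps computed alike whose labelled atoms bear about as much charge, signs aside, at the transition state: acetonitrile in the conductor-like model lowers the barrier in 51 of them, leaves it about the same in 33 and raises it in 16; this step is among the 51 with the lower barrier; in SMD acetonitrile lowers this step's barrier.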